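A: The step as drawn is `C[C:2]([C+](Cl)[CH:7]=[CH2:5])=[CH2:4]>>C[C:2]1=C(Cl)[CH+:7][CH2:5][CH2:4]1`.

B: Begin with the groups on the atoms that react.

A: C4 and C5 are methylene ends, each with two hydrogens and nothing else beyond its double bond. C5 is doubly bonded to C7, which carries one hydrogen. C4 is doubly bonded to C2, which carries a methyl group. C2 and C7 are both joined to one further carbon, unlabelled, which holds the chlorine and the formal positive charge.

B: Now the other side of the arrow.

A: The product as drawn holds a five-membered ring. C5-C4 is the new bond, so the two methylene ends are joined. C5-C7 drops to a single bond. C2-C4 drops to a single bond as well. The formal positive charge now stands on C7, and a double bond joins C2 to the carbon with the chlorine. The methyl group stays on C2, outside the ring.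

A: As drawn, from left to right, this step is a 4 pi electrocyclic ring closure of a pentadienyl cation.

B: Then follow it along the path, and state your terms.

A: Barriers are counted from the minimum at the reactant end of the path; unless something else is named they are given in electronic energy, in the gas phase, at B3LYP-D3(BJ)/def2-SVP. The bond orders are of Wiberg's kind, in the IAO basis.

B: Show me where C5 and C4 stand.

A: In the calculation, 3% into the stretch of the path in which the bonds change, the electronic energy at B3LYP-D3(BJ)/def2-SVP in the gas phase stands at 2.7 kcal/mol above the minimum at the reactant end of the path; C5-C4 is 2.70 Å long (bond order 0.12).

B: Where does the transition state lie?

A: The transition state comes at 42% of the stretch of the path in which the bonds change.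

B: How high is the barrier?

A: The calculation gives a 7.4 kcal/mol barrier in electronic energy above the minimum at the reactant end of the path at B3LYP-D3(BJ)/def2-SVP in the gas phase. Right beside it stands a 6.4 kcal/mol barrier in electronic energy above the minimum at the reactant end of the path at ωB97M-V/def2-TZVP//B3LYP-D3(BJ)/def2-SVP in the gas phase.

B: How far has the bond change come at that point?

A: Judged by how far the bond change has come at the transition state, 30% (under 40% early, over 60% late), the transition state is early; the per cent of the stretch says where it lies on the way, which is another measure. Along the path the bonds change in one stage.

B: At which point of the stretch does C5-C4 reach the middle of its change?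

A: C5-C4 reaches half of its change at 57% of the stretch of the path in which the bonds change.

B: Stay with C5-C4 for the next point.

A: Here, 77% into the stretch of the path in which the bonds change, the electronic energy at B3LYP-D3(BJ)/def2-SVP in the gas phase stands at 4.6 kcal/mol below the minimum at the reactant end of the path; C5-C4 is 1.84 Å long (bond order 0.78). At 77% of that stretch the path is not yet at its end: the energy there lies 19.8 kcal/mol above the minimum at the product end of the path. The step comes with a reaction energy in electronic energy between the minima at the two ends of the path at B3LYP-D3(BJ)/def2-SVP in the gas phase that comes to -24.4 kcal/mol.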